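What happens, bond by bond, in `c1c(C2CCNCC2)c(n(n1)O)-c1cn(Cc2ccccc2)[c:7](n1)[Cl:5].C1CC[NH:9]C1>>[NH+:9]1(CCCC1)[c:7]1nc(-c2c(cnn2O)C2CCNCC2)cn1Cc1ccccc1.[Cl-:5]`?

Two bonds change here: C7-N9 forms and C7-Cl5 breaks. Now look at the groups around them. The substrate carries a five-membered ring with two nitrogens; one of them bears a benzyl group and the other bears no substituent. C7 is the ring carbon between those two nitrogens, and it carries Cl5. N9 is the ring nitrogen of the pyrrolidine, and it bears a hydrogen. In the product, N9 carries that hydrogen and a positive charge, and Cl5 is a chloride ion. The drawing shows an attack of a neutral amine at a heteroaryl carbon that bears chlorine.

That leaves three things open. How long are C7-N9 and C7-Cl5 in the transition state? Which of the two partners hands over electrons? And how high is the barrier?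

Take the lengths picture by picture. In the reactant, the optimised structure shows C7-Cl5 measuring 1.71 Å at the reactant end. The saddle point shows 1.78 Å for C7-N9 and 1.92 Å for C7-Cl5 in the transition structure. The product side has C7-N9 at 1.43 Å at the path's end.

Lengths alone leave open how much bonding each contact has at the saddle point, so bond orders come next. Bond orders (Wiberg) and charges are those of GFN2-xTB. The computation gives a bond order of 0.51 for C7-N9 at the saddle and a bond order of 0.74 for C7-Cl5.

Now the electrons: which way do they go between the two partners? The pyrrolidine has given up charge at the saddle point, and the substrate has taken up charge at the transition state.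

That leaves the height of the step. The measure is gas-phase free energy (low modes treated after Grimme, at 298 K and 1 atm), from the isolated molecules, if nothing else is said. OrbMol v2 (a neural network potential) produced both geometries and energies. For this step the calculation arrives at a barrier of 33.8 kcal/mol. The path was followed from one starting conformer. The potential imitates ωB97M-V/def2-TZVPD. To match DFT on similar steps, the energy of the saddle point was lowered by three tenths of a kcal/mol.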